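I start with what is drawn. `CC(=O)c1ccc(-[n:9]2[n:4][n:1][c:2](C)[n:3]2)cc1` and `C[c:2]1[n:1][n:4][n:9](-c2ccc(F)cc2)[n:3]1` each have one ring of five atoms, four nitrogens and one carbon. The carbon is C2, and it carries a methyl group. N9 sits across the ring and carries an aryl ring. Both of these atoms react. C2-N1 breaks. N9-N4 breaks. N4 and N1 leave as dinitrogen. C2, N3 and N9 stay behind as a chain, with the methyl group on C2 and the aryl ring on N9.

Now I fix the one change. It is the group at the para position of that aryl ring. The 4-acetylphenyl member has an acetyl group there, and the 4-fluorophenyl member has a fluorine. Neither group stands on a reacting atom. The ring that holds them is bonded to N9, and N9 loses a bond. The varied group stands further off, at the far end of that ring.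

What would that do? The forecaster reasoned that electron density should gather on N9 at the transition state. It reasoned that a para group able to take up this density through the ring should lower the barrier. The forecaster judged the acetyl group a strong acceptor of that kind. To the forecaster, fluorine would offer little help to N9. The forecaster reasoned that the para group would sit away from the atoms where bonding changes most, and that this should limit the effect. The forecaster concluded that the 4-acetylphenyl member would have the lower barrier. The forecaster guessed a size for the gap as well.

Energies are given in electronic energy at ωB97M-V/def2-TZVP//B3LYP-D3(BJ)/def2-SVP in the gas phase, unless something else is named, and a barrier is counted from the minimum at the reactant end of the path. Now the order of the two members. The blind forecast that the 4-acetylphenyl member would have the lower barrier holds: the barrier in electronic energy above the minimum at the reactant end of the path at ωB97M-V/def2-TZVP//B3LYP-D3(BJ)/def2-SVP in the gas phase for the 4-fluorophenyl member, 46.8 kcal/mol, is higher than that for the 4-acetylphenyl member, 45.4 kcal/mol. The step from one member to the other comes next. The barrier in electronic energy above the minimum at the reactant end of the path at ωB97M-V/def2-TZVP//B3LYP-D3(BJ)/def2-SVP in the gas phase of the 4-acetylphenyl member lies 1.4 kcal/mol below that of the 4-fluorophenyl member. On the size of that gap, the blind forecast of 1.5 kcal/mol for the gap by which the 4-acetylphenyl member would lie below the other, both barriers taken in electronic energy above the minimum at the reactant end of the path at ωB97M-V/def2-TZVP//B3LYP-D3(BJ)/def2-SVP in the gas phase, came out 0.1 kcal/mol too large, which counts as a hit.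

I turn to the two transition states. N9-N4 touches the atom that bears the aryl ring. I ask about that bond, then C2-N1, then the charges on the reacting atoms. The bond orders are of Wiberg's kind, in the IAO basis and the charges are IAO charges, at B3LYP-D3(BJ)/def2-SVP. The two members are about the same in the share of its change in bond order that C2-N1 has made, the share of its change in bond order that N9-N4 has made, the charge on C2, the charge on N9, the charge on N4 and the charge on N1, all at the transition state.

Where does each saddle point sit on its path? The transition state is late in both members.

Then I go to the end of the path, where dinitrogen has left. The reaction energy in electronic energy between the minima at the two ends of the path at ωB97M-V/def2-TZVP//B3LYP-D3(BJ)/def2-SVP in the gas phase for the 4-acetylphenyl member, 18.3 kcal/mol, is lower than that for the 4-fluorophenyl member, 21.1 kcal/mol.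

One more look at the two barriers remains. The calculation gives a barrier for the 4-acetylphenyl member of 37.6 kcal/mol in electronic energy above the minimum at the reactant end of the path at B3LYP-D3(BJ)/def2-SVP in the gas phase. Beside it stands a barrier for the 4-fluorophenyl member of 39.1 kcal/mol in electronic energy above the minimum at the reactant end of the path at B3LYP-D3(BJ)/def2-SVP in the gas phase.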